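Question: for the addition of `CC(=O)[CH:2]=[N+:5]=[N-:9]` to `[CH:8]#[C:3]C(C)=O`, follow the reaction along its computed path and state where the transition state lies and what the climb costs.

The bonds change in a ring of five atoms: C2, N5 and N9 come from the diazo compound, C3 and C8 from the alkyne. With labels the reaction is `CC(=O)[CH:2]=[N+:5]=[N-:9].CC(=O)[C:3]#[CH:8]>>CC(=O)[C@H:2]1[N:5]=[N:9][CH:8]=[C:3]1C(C)=O`. In the diazo partner, C2 carries a hydrogen and an acetyl group and is drawn with a double bond to N5, which bears the formal positive charge. N9 is the terminal nitrogen and bears the formal negative charge. In the alkyne, C3 carries the other acetyl group and C8 carries the hydrogen. Two bonds form, and both are needed to make the ring: C2-C3 forms between the two carbons that hold the acetyl groups, and N9-C8 forms between the terminal nitrogen and the terminal carbon of the alkyne. Inside the fragments the drawn bonds are adjusted as well. C2-N5 drops to a single bond, and the triple bond C3-C8 is drawn as a double bond in the product. The product `CC(=O)C1=CN=N[C@@H]1C(C)=O` is a five-membered ring in which the two acetyl groups stand on neighbouring carbons and neither nitrogen bears a formal charge.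

Three things are open. How long are the two new bonds at the reactant end and at the product end of the path? Where between these ends is the transition state? How high is the barrier?

Two conventions come before any number. For the bonds, by bond order is meant the Wiberg bond order in the IAO basis, by charge the IAO charge. For the energies, the level is B3LYP-D3(BJ)/def2-SVP in the gas phase and the energies are given in electronic energy, unless something else is named; a barrier is counted from the complex of the two partners.

Start at the reactant end and look at the two gaps across which the ring has to close, one between carbons and one between nitrogen and carbon. In the calculation, 1% into the stretch of the path in which the bonds change, the electronic energy at B3LYP-D3(BJ)/def2-SVP in the gas phase stands at 10.0 kcal/mol above the complex of the two partners; C2-C3 is 2.60 Å long (bond order 0.06), N9-C8 is 2.61 Å long (0.05).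

Next comes the question of how the path is built and where its top stands. According to the calculation, the path runs in one stage. As for the place of the top, the transition state lies at 36% of the stretch of the path in which the bonds change, and judged by how far the bond changes have come, the transition state is early.

How far along do the two new bonds reach the middle of their change? For the carbon-carbon bond, C2-C3 is half changed at 47% of the stretch of the path in which the bonds change. For the nitrogen-carbon bond, N9-C8 is half changed at 55% of that stretch.

Now the height. The path's own top corresponds to a barrier of 19.4 kcal/mol in electronic energy above the complex of the two partners at B3LYP-D3(BJ)/def2-SVP in the gas phase. Single-point energies on the same geometries yield a barrier of 21.9 kcal/mol in electronic energy above the complex of the two partners at ωB97M-V/def2-TZVP//B3LYP-D3(BJ)/def2-SVP in the gas phase.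

Last, go to the product end and look again at the same two contacts, now as ring bonds, and at where the energy stands relative to the starting complex. There, 99% into the stretch of the path in which the bonds change, the electronic energy at B3LYP-D3(BJ)/def2-SVP in the gas phase stands at 31.3 kcal/mol below the complex of the two partners; C2-C3 is 1.53 Å long (bond order 0.98), N9-C8 is 1.53 Å long (1.04).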